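`COC(=O)OC[C@:6]1([N:7](C)C)[N:9]=[N:4]1`

Exam question: for the reaction below, where on the path does the transition state lie, how high does it stand, and how far have the breaking bonds come when it is reached?

Answer. The reactant holds a three-membered ring of one carbon and two nitrogen atoms. The ring carbon is C6, and the two ring nitrogens, N9 and N4, are joined to each other by a double bond. C6 carries two groups outside the ring. One is a dimethylamino group, bonded to C6 through N7. The other is a methylene group whose oxygen leads on to a carbonyl carbon and a methoxy group, which makes a methyl carbonate of that chain. Every substituent of the ring stands on C6, and N9 and N4 are bonded to nothing except each other and C6.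

The reaction as drawn is `COC(=O)OC[C@:6]1([N:7](C)C)[N:9]=[N:4]1>>COC(=O)OC[C:6][N:7](C)C.[N:9]#[N:4]`.

Reading the two sides against each other, C6-N9 and C6-N4 break. N9 and N4 leave as one molecule, with N9-N4 drawn triple there. C6 stays bonded to N7 and to the methylene carbon, and these two neighbours are all it has on the right-hand side. The carbonate chain is drawn alike on both sides.

The step drawn here, read from left to right, is a loss of dinitrogen from a diazirine to a carbene.

What follows is electronic energy at B3LYP-D3(BJ)/def2-SVP in the gas phase wherever nothing else is named, with each barrier counted from the minimum at the reactant end of the path. The charges are IAO charges and the bond orders are of Wiberg's kind, in the IAO basis.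

The bonds to watch along the path are C6-N9 and C6-N4, both in the ring: at 4% of the stretch of the path in which the bonds change the electronic energy at B3LYP-D3(BJ)/def2-SVP in the gas phase is 5.6 kcal/mol above the minimum at the reactant end of the path, with C6-N9 at 1.65 Å (bond order 0.78), C6-N4 at 1.51 Å (0.91).

Where does the transition state lie? The transition state comes at 25% of the stretch of the path in which the bonds change.

How high does the path go there? The calculation gives a 12.9 kcal/mol barrier in electronic energy above the minimum at the reactant end of the path at B3LYP-D3(BJ)/def2-SVP in the gas phase. Beside it stands a 15.9 kcal/mol barrier in electronic energy above the minimum at the reactant end of the path at ωB97M-V/def2-TZVP//B3LYP-D3(BJ)/def2-SVP in the gas phase.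

How far have the two breaking bonds come at the transition state? The two breaking bonds have made 32% of their change in bond order at the transition state, on average: by that measure (under 40% early, over 60% late) it is early; where it lies on the way, in per cent of the stretch, is another measure.

Along the path the bonds change in one stage.

On the descent, C6-N9 and C6-N4 are again the bonds to read: at 98% of the stretch of the path in which the bonds change the electronic energy at B3LYP-D3(BJ)/def2-SVP in the gas phase is 14.9 kcal/mol below the minimum at the reactant end of the path, with C6-N9 at 2.75 Å (bond order 0.04), C6-N4 at 2.52 Å (0.06).

The point at 98% of that stretch is not the path's end: its energy stands 6.4 kcal/mol above the minimum at the product end of the path.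

The step as a whole has a reaction energy of -21.3 kcal/mol in electronic energy between the minima at the two ends of the path at B3LYP-D3(BJ)/def2-SVP in the gas phase.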